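The bonds to be made and broken stand in the labelled reaction `C[C:5]1(C)[C:3](=O)[O:2][C@@H:7]1C=O>>C[C:5](C)=[CH:7]C=O.O=[C:3]=[O:2]`. As drawn, from left to right, this step is a loss of carbon dioxide from a beta-lactone ([2+2] cycloreversion to an alkene). The reactant, `C[C:5]1(C)[C:3](=O)[O:2][C@@H:7]1C=O`, is a four-membered cyclic ester. In its ring, C3 is the carbonyl carbon and O2 the ester oxygen. C5 bears two methyl groups, and C7 bears one hydrogen and a formyl group; C7 is a stereocentre as drawn. Two ring bonds break, C5-C3 and C7-O2. The bonds C5-C7 and O2-C3 are single in the reactant, and each is double on the product side, which holds two separate molecules. One is `C[C:5](C)=[CH:7]C=O`, an open-chain unsaturated aldehyde, in which C5-C7 rises to a double bond. The other is `O=[C:3]=[O:2]`, carbon dioxide, built from C3, O2 and the carbonyl oxygen of the reactant, in which O2-C3 rises to a double bond. In the aldehyde, the new carbon-carbon double bond lies next to the formyl group, and the stereocentre at C7 is gone. The geometries, the harmonic frequencies and the energies all come from one level, B3LYP-D3(BJ)/def2-SVP in the gas phase; both reaction energies are differences between the separate, relaxed molecules of the two sides, product side less reactant side; throughout this class one molecule becomes two. A correction of -2.5 kcal/mol leads from this step's reaction energy of -17.2 kcal/mol in electronic energy to -19.7 kcal/mol with zero-point energy. Every vibration keeps some energy even at absolute zero, its zero-point energy; one molecule ends as two, so some vibrations have turned into free motion, and the product side holds less zero-point energy. Over all 8,144 computed steps in which one molecule becomes two, whatever their class, none larger than 24 non-hydrogen atoms, the middle one of the corrections is -3.8 kcal/mol; four in five stay between -5.0 kcal/mol and -2.4 kcal/mol; a step of an unknown class can go by this: take 3.8 kcal/mol off its electronic reaction energy, give or take 1.4 kcal/mol. Narrowed to this class (172 counted steps) the median correction is -2.6 kcal/mol and four in five fall between -3.2 kcal/mol and -2.3 kcal/mol; this step lies inside that range. The reaction energy with zero-point energy of a further step of this class is estimated by its electronic reaction energy less 2.6 kcal/mol, the margin being 0.6 kcal/mol, as far as that range reaches from the median; the two margins come from how far the corrections scatter; the error of the level itself is in neither. The coarser rule, worked on this step, gives -21.0 kcal/mol where the calculation has -19.7 kcal/mol: 1.3 kcal/mol apart, inside the coarser rule's margin of 1.4 kcal/mol. With the class known, -17.2 kcal/mol less 2.6 kcal/mol comes to -19.8 kcal/mol, which leaves 0.1 kcal/mol to the computed -19.7 kcal/mol, inside the class's margin of 0.6 kcal/mol; here the class's rule comes nearer.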